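What could the forecaster see? It had the structures, the bonds that change, the level and the medium. It saw no number of the calculation. I write the step down: `[c:7]1([cH:2][c:1]([O:4][CH2:3][CH:10]=[CH2:6])c(cc1Cl)-n1c(c(Cl)c(c1)Cl)Cl)Cl>>Clc1c(Cl)c(Cl)cn1C1[C:1](=[O:4])[C@H:2]([CH2:6][CH:10]=[CH2:3])[C:7](=C(Cl)C=1)Cl`. The drawing shows the Claisen rearrangement of an allyl aryl ether.

Now I read the drawing. In the reactant, O4 joins C1 of the benzene ring to the allyl chain through C3. C6 is the terminal carbon of that chain. C2 is a ring carbon with a hydrogen, and it sits between C1 and C7. C7 bears a chlorine. C6-C2 forms. C3-O4 breaks. O4-C1 becomes double. C10-C3 rises to a double bond. C6-C10 becomes single. In the product, C2 carries the allyl chain and its hydrogen, and C1 bears O4 as a carbonyl oxygen.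

I turn to what the forecaster expected. The forecaster reasoned that the ring gives up its benzene character in this step, so the barrier should be high. It judged that the ring chlorines should have a small net effect. It thought the group on the other ortho carbon would help only slightly. The forecaster concluded that the barrier should lie close to that of the parent allyl aryl ether. It expected C3-O4 to be strongly stretched at the transition state. It reasoned that C6-C2 should be long there, with C2 reluctant to bond tightly.

Now the calculation. OrbMol v2 (a neural network potential) yielded geometries and energies. Counting starts at the minimum at the start of the path, with gas-phase electronic energy.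

I take the energy question. For this step I get a barrier of 35.5 kcal/mol. The blind guess of 36.0 kcal/mol for the barrier ended up 0.5 kcal/mol too high. Next comes a reaction energy of 9.4 kcal/mol, between the minima at either end. The barrier belongs to a single initial conformer.

I want to know how each bond stands at the saddle point. The Wiberg bond orders were taken from GFN2-xTB. The bond that forms and the bond that breaks show a C6-C2 bond order of 0.35 at the saddle point and a C3-O4 bond order of 0.31. In the ring I read a C1-C2 bond order of 1.20 and a C2-C7 bond order of 1.23. The oxygen and the chain give an O4-C1 bond order of 1.46, a C10-C3 bond order of 1.49 and a C6-C10 bond order of 1.45.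

I commit to the lengths now, one bond at a time. The breaking bond shows C3-O4 at 1.44 Å at the reactant end of the path, and then C3-O4 measuring 2.08 Å in the transition state. The forecast of 2.12 Å for C3-O4 proved 0.04 Å too long. The forming bond shows a C6-C2 separation of 1.56 Å at the end of the path, and then C6-C2 measuring 2.15 Å at the transition state. The forecast of 2.30 Å for C6-C2 turned out 0.15 Å too long. The potential mimics ωB97M-V in def2-TZVPD. To match DFT on like steps, the energy of the saddle point was lowered by three tenths of a kcal/mol.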